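In `CC(N)[CH:9](N)[OH:1]>>CC(N)[C:9](N)=[O:1].[H][H]` the reacting carbon C9 carries an amino group, a hydroxyl group and one hydrogen, H9, and next to it stands a carbon that bears a methyl group, a second amino group and a hydrogen of its own. The class of this step gathers steps that start from one molecule, drawn from two public data sets and recomputed alike, in each of which, as here, a hydrogen-hydrogen bond forms, a carbon-hydrogen bond breaks, a hydrogen-oxygen bond breaks and a carbon-oxygen single bond becomes a double bond. Membership goes by the changing bonds and by which of them share an atom, not by what else the molecule bears; the largest member has 9 non-hydrogen atoms. The starting material, `CC(N)[CH:9](N)[OH:1]`, is a chain of three carbons with a methyl group at one end and C9 at the other, so one carbon holds both nitrogen and oxygen. O1 is bonded to C9 and to H1 alone, which places the two hydrogens in question on adjacent atoms, H9 on carbon and H1 on oxygen. One molecule is all that enters the step, and two leave it. C9-H9 breaks and O1-H1 breaks in the same step, while H1-H9 forms and gives the hydrogen molecule, `[H][H]`. At the saddle point C9, O1, H1 and H9 form a ring of four atoms. C9-O1 rises to a double bond, and the other product, `CC(N)[C:9](N)=[O:1]`, is an amide: C9 now bears a carbonyl oxygen and no hydrogen, beside its amino group. Electronic energies in the gas phase, barriers from the minimum at the reactant end of the path; both levels on geometries from B3LYP-D3(BJ)/def2-SVP. This step's barrier is 65.1 kcal/mol at B3LYP/def2-SVP and 64.5 kcal/mol at B3LYP-D3(BJ)/def2-SVP: it moves by -0.6 kcal/mol. Over 106 steps of the class, computed alike, that change has a median of -0.5 kcal/mol; its middle eight tenths run from -1.0 kcal/mol to -0.3 kcal/mol: this step lies inside that span. The class's median move is small, -0.5 kcal/mol, so it is the allowance that counts; for a next step computed alike expect the barrier at B3LYP-D3(BJ)/def2-SVP within 0.5 kcal/mol of its barrier at B3LYP/def2-SVP plus the class's median: the sum lay that near in eight of ten or more of the steps counted. This step's own barriers, 65.1 kcal/mol at B3LYP/def2-SVP and 64.5 kcal/mol at B3LYP-D3(BJ)/def2-SVP, differ by 0.6 kcal/mol; the sum with the median, 64.6 kcal/mol, is 0.1 kcal/mol off, within the allowance. The 106 steps counted include this step.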